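`[H]/N=C1\C[N:2]=[CH:4]N1`

Let us draw the small ring first: N2, C4 and H4, three atoms, and inside that triangle everything happens. In the reactant `[H]/N=C1\C[N:2]=[CH:4]N1` the hydrogen H4 sits on C4, and C4 is drawn with a double bond to N2. In the product `[H]/N=C1\C[NH+:2]=[C-:4]N1` the same hydrogen sits on N2, which now carries a formal positive charge, while C4 is left with a formal negative charge and two neighbours in the ring, N2 and the ring nitrogen that bears a hydrogen. The whole change, written out, is `[H]/N=C1\C[N:2]=[CH:4]N1>>[H]/N=C1\C[NH+:2]=[C-:4]N1`.

So we read off the drawing what has to happen. C4-H4 breaks. N2-H4 forms. The hydrogen moves from one atom to the atom right next to it, and the five-membered ring of the molecule, with its exocyclic imine group and its methylene group, is drawn the same on both sides of the arrow.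

What do we want to know? How high is the top of this path? Where on the path does the top lie? And where does H4 stand between its two partners at the points we can look at?

We need two conventions on the board. On the bonds, by bond order is meant the Wiberg bond order in the IAO basis. On the energies, barriers are counted from the minimum at the reactant end of the path; unless something else is named they are given in electronic energy, in the gas phase, at B3LYP-D3(BJ)/def2-SVP.

Now we walk along from the reactant end. We stop near the start of the stretch and look at the triangle, at the distance from H4 to each of its two partners: 8% into the stretch of the path in which the bonds change, the electronic energy at B3LYP-D3(BJ)/def2-SVP in the gas phase stands at 52.0 kcal/mol above the minimum at the reactant end of the path; N2-H4 is 1.59 Å long (bond order 0.08), C4-H4 is 1.15 Å long (0.84).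

Next we ask for the shape of the whole path, whether anything interrupts it. In the calculation, the path runs in one stage. Then we ask for the top, and the transition state lies at 45% of the stretch of the path in which the bonds change. For its character, judged by how far the bond changes have come, the transition state is central.

How much does it cost to get there? The computed path shows a barrier of 70.1 kcal/mol in electronic energy above the minimum at the reactant end of the path at B3LYP-D3(BJ)/def2-SVP in the gas phase. On the same geometries, a second treatment of the energy yields a barrier of 68.5 kcal/mol in electronic energy above the minimum at the reactant end of the path at ωB97M-V/def2-TZVP//B3LYP-D3(BJ)/def2-SVP in the gas phase.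

Let us now ask of each bond to H4 where its own midpoint lies. For the bond to carbon, C4-H4 is half changed at 47% of the stretch of the path in which the bonds change. For the bond to nitrogen, N2-H4 is half changed at 50% of that stretch.

One more stop, then, on the product side of the top, again with our eyes on H4 and its two distances within the triangle: 49% into the stretch of the path in which the bonds change, the electronic energy at B3LYP-D3(BJ)/def2-SVP in the gas phase stands at 69.7 kcal/mol above the minimum at the reactant end of the path; N2-H4 is 1.25 Å long (bond order 0.45), C4-H4 is 1.30 Å long (0.43).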